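The diene `[CH2:8]=[CH:9][C:1](=[CH2:6])OC` carries a methoxy group on C1, an inner carbon of its four-carbon chain; C1 is joined to the methylene end C6 by one double bond and to C9, whose double bond runs to the other methylene end, C8. The alkene `[CH2:7]=[CH:2]C(=O)OC` bears a methyl ester group on C2, while its partner C7 is an unsubstituted methylene end. With labels on the reacting atoms the step is `CO[C:1]([CH:9]=[CH2:8])=[CH2:6].COC(=O)[CH:2]=[CH2:7]>>COC(=O)[C@@H:2]1[CH2:8][CH:9]=[C:1](OC)[CH2:6][CH2:7]1`. Two new bonds are drawn in the product `COC(=O)[C@@H:2]1[CH2:8][CH:9]=[C:1](OC)[CH2:6][CH2:7]1`: C8-C2 forms and C6-C7 forms. In the same step C8-C9 drops to a single bond, C1-C6 drops to a single bond and C2-C7 drops to a single bond, whereas C9-C1 rises to a double bond. The product is thus a cyclohexene in which the methoxy group stays on a carbon of the remaining double bond and the ester group sits on a saturated ring carbon, C2, now a stereocentre. At the saddle point the reacting atoms form a ring of six atoms; the diene is s-cis there and the approach is endo.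

The drawn structures tell which bonds change, but they carry no energy. How high is the barrier of this step, and how far does that number depend on the level at which it is evaluated? An answer needs a convention: the level is B3LYP-D3(BJ)/def2-SVP in the gas phase and the energies are given in electronic energy, unless something else is named; a barrier is counted from the separated molecules. The saddle point and the minima on both sides were optimised at this level only, and every other level named below is a single point on those structures.

The shifts come before the barriers. One of the other levels is the same method without its dispersion term, and at B3LYP-D3(BJ)/def2-SVP, in electronic energy, the D3(BJ) dispersion term lowers the barrier, counted from the separated molecules, by 10.1 kcal/mol. What does an exchange of the functional do, with a dispersion correction still in place? For the next level in the series, set against B3LYP-D3(BJ)/def2-SVP, PBE0-D3(BJ)/def2-SVP//B3LYP-D3(BJ)/def2-SVP lowers the barrier, counted from the separated molecules, by 1.2 kcal/mol, both in electronic energy in the gas phase. For the remaining one, set against B3LYP-D3(BJ)/def2-SVP, ωB97X-D/def2-SVP//B3LYP-D3(BJ)/def2-SVP raises the barrier, counted from the separated molecules, by 4.7 kcal/mol, both in electronic energy in the gas phase.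

Which barrier belongs to each name, then? In the calculation, keeping the structures of the saddle point and of the minima on both sides as B3LYP-D3(BJ)/def2-SVP gave them, the barrier in electronic energy above the separated molecules in the gas phase is 8.3 kcal/mol at B3LYP-D3(BJ)/def2-SVP, 18.4 kcal/mol at B3LYP/def2-SVP, 7.1 kcal/mol at PBE0-D3(BJ)/def2-SVP and 13.0 kcal/mol at ωB97X-D/def2-SVP.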